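`CCO[C@H:5]([CH2:8][CH:3]=[CH2:4])[CH:7]=[CH2:2]`

Let me list the bonds. C4-C2 forms. C8-C5 breaks. That is the whole ledger of sigma bonds, one of each kind.

Now the structure. I start from `CCO[C@H:5]([CH2:8][CH:3]=[CH2:4])[CH:7]=[CH2:2]`. C5 is the stereocentre. It carries the ethoxy oxygen, the methylene C8 and the vinyl carbon C7. C7 is double-bonded to C2, a terminal methylene. On the other side, C8 is attached to C3, and C3 is double-bonded to C4, again a terminal methylene. I count around: C2, C7, C5, C8, C3, C4. Six carbons in a chain, a double bond at each end, and the single bond that must go right in the middle.

The product is `CCO/[CH:5]=[CH:7]\[CH2:2][CH2:4][CH:3]=[CH2:8]`. Here C5-C7 rises to a double bond, next to the ethoxy oxygen. C3-C8 rises to a double bond too. C7-C2 drops to a single bond. C4-C3 drops to a single bond. The two former chain ends are now joined. The ethyl group and the oxygen keep all their bonds as drawn.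

At the transition state the reacting atoms form a ring of six atoms, and the calculation finds it as a chair.

My questions are these. Where on the path does the transition state lie? Do the bonds change in one go or in separate episodes? How high is the top?

I need conventions. On energies, what follows is electronic energy at B3LYP-D3(BJ)/def2-SVP in the gas phase wherever nothing else is named, with each barrier counted from the minimum at the reactant end of the path. On bonds, by bond order is meant the Wiberg bond order in the IAO basis, by charge the IAO charge.

I begin at the reactant end and look at the gap between the two terminal methylenes and at the bond in the middle of the chain. In the calculation, at 5% of the stretch of the path in which the bonds change the electronic energy at B3LYP-D3(BJ)/def2-SVP in the gas phase is 12.1 kcal/mol above the minimum at the reactant end of the path, with C4-C2 at 2.60 Å (bond order 0.06), C8-C5 at 1.62 Å (0.90).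

Next I want the top. On its location, the transition state lies at 50% of the stretch of the path in which the bonds change. I look at the same two distances there: at 50% of the stretch of the path in which the bonds change the electronic energy at B3LYP-D3(BJ)/def2-SVP in the gas phase is 30.9 kcal/mol above the minimum at the reactant end of the path, with C4-C2 at 2.18 Å (bond order 0.41), C8-C5 at 2.13 Å (0.43). On its character, judged by how far the bond changes have come, the transition state is central.

Then the course of each bond. For the forming one, C4-C2 is half changed at 56% of the stretch of the path in which the bonds change. For the breaking one, C8-C5 is half changed at 47% of that stretch. On the shape of the whole event, along the path the bonds change in one stage.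

Now the height. The computed path has a barrier in electronic energy above the minimum at the reactant end of the path at B3LYP-D3(BJ)/def2-SVP in the gas phase that comes to 30.9 kcal/mol. A single-point energy on the same geometries yields a barrier in electronic energy above the minimum at the reactant end of the path at ωB97M-V/def2-TZVP//B3LYP-D3(BJ)/def2-SVP in the gas phase that comes to 37.2 kcal/mol.

What remains is the product end. I check the new link between the former chain ends and the distance between the stereocentre carbon and its old methylene neighbour: at 100% of the stretch of the path in which the bonds change the electronic energy at B3LYP-D3(BJ)/def2-SVP in the gas phase is 6.9 kcal/mol above the minimum at the reactant end of the path, with C4-C2 at 1.61 Å (bond order 0.93), C8-C5 at 2.60 Å (0.05).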